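In `C[Se@@:7]([CH2:1][C:8](c1ccc(Cl)cc1)=[CH2:6])=[O:9]>>C[Se:7][O:9][CH2:6][C:8](c1ccc(Cl)cc1)=[CH2:1]`, C6-O9 forms and C1-Se7 breaks. As drawn, from left to right, this step is a [2,3]-sigmatropic rearrangement of an allylic sulfoxide or selenoxide (the Mislow-Evans type).

The reactant, `[CH2:6]=[C:8]([CH2:1][Se@:7](C)=[O:9])c1ccc(Cl)cc1`, is an allylic selenoxide. Its selenium atom, Se7, carries three groups as drawn: a methyl group, the oxygen O9, drawn doubly bonded to it, and the methylene carbon C1. The drawing specifies a configuration at Se7. C1 is joined to C8, the inner carbon of the alkene, and the terminal methylene carbon C6 stands at the other end of that double bond. C8 also bears a benzene ring, with a chlorine atom para to C8. That benzene ring is the one ring drawn in the reactant, and no formal charge is drawn on any atom, although the selenium-oxygen link is a polar-looking unit only by its atoms, with the bond drawn double.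

The three carbons C1, C8 and C6 make up the allyl unit, with Se7 on C1 at one end and the open alkene terminus C6 at the other. At the saddle point the reacting atoms form a ring of five atoms: C1, Se7, O9, C6 and C8. The methyl group on Se7 and the chlorophenyl group on C8 stand outside the bonds that change.

C6-C8 drops to a single bond, C8-C1 rises to a double bond, and Se7-O9 drops to a single bond. The product, `[CH2:1]=[C:8]([CH2:6][O:9][Se:7]C)c1ccc(Cl)cc1`, an isomer of the reactant, has O9 as the link between Se7 and C6, and C1 is now the terminal methylene carbon of the alkene.

Gas phase, electronic energies, barriers from the reactant at its lowest located minimum; the geometries come from B3LYP-D3(BJ)/def2-SVP. Between B3LYP/def2-SVP and B3LYP-D3(BJ)/def2-SVP this step's barrier moves by -0.9 kcal/mol: from 11.8 kcal/mol to 10.9 kcal/mol. Of its class 63 steps are computed alike: for them that move has a median of -0.8 kcal/mol, and eight of ten lie between -1.4 kcal/mol and 0.0 kcal/mol: this step lies inside that span. In eight of ten or more of these steps the class's median, added to the barrier at B3LYP/def2-SVP, gave the barrier at B3LYP-D3(BJ)/def2-SVP to within 0.8 kcal/mol: on a next step of the class computed alike allow for that much. On this step itself 11.8 kcal/mol with the median added gives 11.0 kcal/mol, 0.1 kcal/mol from the 10.9 kcal/mol at B3LYP-D3(BJ)/def2-SVP: within that allowance; with nothing added the two barriers lie 0.9 kcal/mol apart; this step is one of the 63 steps counted.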